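`O[CH2:7][CH3:9].N/[N:8]=[CH:4]\N`

Note to self: start with the ring of six reacting atoms at the saddle point, C7, H7, C4, N8, H9 and C9, and with the reaction as drawn: `O[CH2:7][CH3:9].N/[N:8]=[CH:4]\N>>O[CH:7]=[CH2:9].N[NH:8][CH2:4]N`. The steps classed with this one are steps that start from two molecules, taken from a public data set and computed anew; they share one pattern of bonds with it: a carbon-hydrogen bond forms, a hydrogen-nitrogen bond forms, two carbon-hydrogen bonds break, a carbon-carbon single bond becomes a double bond and a carbon-nitrogen double bond becomes a single bond. Membership goes by the changing bonds and by which of them share an atom, not by what else the molecules bear; the largest member has 9 non-hydrogen atoms. On the left is ethanol, `[CH3:9][CH2:7]O`. C7 is its oxygen-bearing carbon: it carries the hydroxyl group, H7 and one further hydrogen, and a single bond joins it to C9. C9 is the methyl carbon, with H9 and two further hydrogens. The partner is `N/[CH:4]=[N:8]\N`, a molecule with one carbon and three nitrogens. C4 carries an amino group and one hydrogen of its own and is double-bonded to N8, and N8 carries the second amino group. Both hydrogens that change place come from ethanol, off neighbouring carbons, and both end up on neighbouring atoms of the partner. C7-H7 breaks and H7-C4 forms; C9-H9 breaks and H9-N8 forms. C7-C9 rises to a double bond, and C4-N8 drops to a single bond. New on the right: vinyl alcohol, `[CH2:9]=[CH:7]O`, and `N[CH2:4][NH:8]N`, where C4 now bears the former H7 as well as its own hydrogen and N8 now bears the former H9. The two barriers told here count from the separated molecules; in this class two molecules meet at the saddle point; all at B3LYP-D3(BJ)/def2-SVP, geometries and harmonic frequencies too, as ideal gases at 298.15 K and 1 atm each. Zero-point energy, thermal enthalpy and entropy all change on the way up; the first two changes, and minus the temperature times the third, make the electronic barrier a free energy of activation. This step's barrier: 57.3 kcal/mol in electronic energy, 65.9 kcal/mol in free energy; the correction is +8.6 kcal/mol. Two molecules become one unit at the saddle point, so free motion turns into vibration: the entropy term alone comes to +12.2 kcal/mol. Counted over 43 of the class's steps, the correction has a median of +8.6 kcal/mol; the middle four fifths reach from +7.4 kcal/mol to +9.4 kcal/mol; the step told here lies inside that range. A margin of 1.2 kcal/mol around the electronic barrier plus 8.6 kcal/mol took in at least four in five of these steps: keep it for a further step. Checked on this step itself: 65.9 kcal/mol from the rule, 65.9 kcal/mol from the calculation, a distance of 0.0 kcal/mol, inside the margin. B3LYP-D3(BJ)/def2-SVP puts this step's electronic barrier too low: on the same geometries ωB97M-V/def2-TZVP gives 68.4 kcal/mol.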